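Let us start with the forecaster's first thought, and with what it looked at: `C[C:3](=O)[N:7](C)/[C:6](C)=[N:9]/c1ccccc1Cl>>C[C:3](=O)[N:9](c1ccccc1Cl)/[C:6](C)=[N:7]/C`.

The forecaster pictured a single migration of the acetyl carbon C3 from N7 to N9. It reasoned that C3 would be bonded to both nitrogens for a moment.

As drawn, from left to right, this step is a 1,3-shift of an acyl group between the two nitrogens of an amidine.

Let us read the drawing slowly, since everything that follows rests on it. C6 stands between the two nitrogens and carries a methyl group. N7 bears a methyl group and, on the left side of the arrow, the acetyl group. N9 bears the benzene ring with its ortho chlorine. C3-N9 forms and C3-N7 breaks. N7-C6 rises to a double bond, and C6-N9 drops to a single bond.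

The forecaster then weighed the two nitrogens. It judged N9 to be a weak nucleophile. The forecaster reasoned that the ring and its chlorine would drain the lone pair on N9, and that this would push the barrier up. The leaving side should cost something too. N7 would be an amide nitrogen sharing its lone pair with the carbonyl, and breaking C3-N7 should give up that sharing. The forecaster inferred the height of the barrier from these two costs.

The geometry came next. The forecaster argued that the two nitrogens would become nearly equivalent as the double bond migrated. It expected C3-N7 and C3-N9 to be almost equal in length, both stretched beyond a normal single bond. It expected the forming bond to be slightly the longer one because N9 would be the weaker nucleophile and the product would not lie downhill, but this reasoning is mistaken, since by Hammond's postulate a less favourable step tends to have a shorter forming bond. In the forecaster's picture, the transition state should then sit centrally between reactant and product.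

Now we go to the optimised structures, and we take the breaking side on its own. There we read C3-N7 at 1.42 Å at the reactant end of the path, and then C3-N7 at 1.80 Å at the transition state.

The forecast of 1.92 Å for C3-N7 was 0.12 Å too long, which counts as a hit.

The forming side shows C3-N9 at 1.41 Å at the product end of the path and C3-N9 at 1.70 Å at the transition state.

The forecast of 2.00 Å for C3-N9 was 0.30 Å too long.

Side by side, C3-N7 at the transition state, 1.80 Å, is longer than C3-N9, 1.70 Å. The guess that the forming bond would be the longer one did not hold.

We turn to the electrons, and here the bond orders are of Wiberg's kind, in the IAO basis and the charges are IAO charges, at B3LYP-D3(BJ)/def2-SVP. The leaving nitrogen shows N7 with a charge of -0.17 e at the reactant end of the path and N7 with a charge of -0.24 e at the transition state. The receiving nitrogen shows N9 with a charge of -0.31 e at the reactant end of the path and N9 with a charge of -0.24 e at the transition state.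

Now the bonds around the moving acetyl group. The saddle point holds a C3-N9 bond order of 0.60 and a C3-N7 bond order of 0.50. Around C6 we find an N7-C6 bond order of 1.51 and a C6-N9 bond order of 1.31. How far has each bond come? C3-N9 and C3-N7 are about equally far along at the transition state, and the two forming and breaking bonds have made 55% of their change in bond order on average at the transition state.

The blind forecast that the transition state would be central holds: the transition state is central.

That leaves the energy of the step. For the energies, energies are given in electronic energy with zero-point energy at ωB97M-V/def2-TZVP//B3LYP-D3(BJ)/def2-SVP in the gas phase, unless something else is named, and a barrier is counted from the reactant at its lowest located minimum. Between the two sides the calculation gives a 2.9 kcal/mol reaction energy in electronic energy with zero-point energy between the separate, relaxed molecules of the two sides at ωB97M-V/def2-TZVP//B3LYP-D3(BJ)/def2-SVP in the gas phase. The climb itself comes out as a barrier in electronic energy with zero-point energy above the reactant at its lowest located minimum at ωB97M-V/def2-TZVP//B3LYP-D3(BJ)/def2-SVP in the gas phase that comes to 29.9 kcal/mol.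

The blind forecast of 31.0 kcal/mol for the barrier in electronic energy with zero-point energy above the reactant at its lowest located minimum at ωB97M-V/def2-TZVP//B3LYP-D3(BJ)/def2-SVP in the gas phase was 1.1 kcal/mol too high, which counts as a hit.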